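Look at `[H]/N=N/[CH:3]([NH2:7])[N:9](N)[CH:2]=[CH2:8]` the way the forecaster did, with nothing but the drawing in hand. The forecaster pictured a ring of six reacting atoms, H7, N7, C3, N9, C2 and C8, around which the electrons would move in one sweep. The drawing tells you what has to happen: C8-H7 forms, H7-N7 breaks, N9-C3 breaks, and the molecule falls apart into `[H]/N=C/N=N/[H]` and `C/C=N\N`.

How high would the climb be? The forecaster reasoned that the lone pairs on the nitrogen atoms would steady the partial charges, so that the barrier should lie below that of an all-carbon relative. It also reasoned that two bonds would have to be given up at once against a small driving force, so the barrier should still be felt.

And the geometry? The forecaster expected the hydrogen to be roughly midway between N7 and C8, with the new bond to carbon somewhat stretched beyond its normal length. The forecaster thought that the bond between N9 and C3 would trail slightly after the hydrogen motion, and it expected a corresponding stretch there. From these two thoughts the forecaster concluded that the transition state would be central.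

Now to the calculation, beginning with the hydrogen. Where does H7 sit at the saddle point? The optimised structure has C8-H7 at 1.61 Å at the transition state and H7-N7 at 1.17 Å. The forecast of 1.40 Å for C8-H7 is 0.21 Å shorter than the calculated value.

Next you ask about the bond that holds the two fragments to each other. It starts out with N9-C3 at 1.47 Å at the reactant end of the path, and the saddle point shows N9-C3 at 2.53 Å at the transition state. On this distance, the forecast of 2.00 Å for N9-C3 is 0.53 Å shorter than the calculated value.

How far has each bond come? A word on the measures you are about to meet: the charges are IAO charges and the bond orders are of Wiberg's kind, in the IAO basis, at B3LYP-D3(BJ)/def2-SVP. In the calculation, N9-C3 has made 83% of its change in bond order at the transition state. For the hydrogen, C8-H7 has made 29% of its change in bond order, and H7-N7 has made 33% of its change in bond order. As for the sequence, along the path N9-C3 changes before C8-H7, while along the path H7-N7 and C8-H7 change together. The forecaster's guess that N9-C3 would trail the hydrogen motion does not hold. What moves in the imaginary mode, then? The structure has a single imaginary frequency of 769i cm-1, and of the stretching of the three forming and breaking bonds in the imaginary mode, C8-H7 makes up 68%.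

Where on the path does all this place the saddle point? Here you want the average: the three forming and breaking bonds have made 48% of their change in bond order on average at the transition state. The blind forecast that the transition state would be central holds: the transition state is central.

Only the energy is left. The convention: unless something else is named, an energy here is an electronic energy at ωB97M-V/def2-TZVP on geometries from B3LYP-D3(BJ)/def2-SVP in the gas phase, and a barrier is counted from the minimum at the reactant end of the path. The two ends of the path are connected by a reaction energy in electronic energy between the minima at the two ends of the path at ωB97M-V/def2-TZVP//B3LYP-D3(BJ)/def2-SVP in the gas phase that comes to 3.3 kcal/mol. Between them the calculation finds a barrier of 45.3 kcal/mol in electronic energy above the minimum at the reactant end of the path at ωB97M-V/def2-TZVP//B3LYP-D3(BJ)/def2-SVP in the gas phase. For the height of the climb, the blind forecast of 33.0 kcal/mol for the barrier in electronic energy above the minimum at the reactant end of the path at ωB97M-V/def2-TZVP//B3LYP-D3(BJ)/def2-SVP in the gas phase lies 12.3 kcal/mol under the calculated value.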